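Bonds first: in `Cl[C:6]#[N+:9][O-:5].C[C@H](Br)[CH:4]=[O:8]>>C[C@H](Br)[C@@H:4]1[O:5][N:9]=[C:6](Cl)[O:8]1`, C6-O8 and O5-C4 have to be made. O8-C4 drops to a single bond. C6-N9 is a triple bond on the left and a double bond on the right. The step drawn here, read from left to right, is a 1,3-dipolar cycloaddition of a nitrile oxide to a carbonyl group. Partner A is `[O-:5][N+:9]#[C:6]Cl`, which bears O5, C6 and N9, and partner B is `C[C@H](Br)[CH:4]=[O:8]`, which bears C4 and O8.

Now the groups on the reacting atoms. In partner A the chain runs from chlorine through C6 and N9 to O5, with a formal plus charge on N9 and a formal minus charge on O5. In partner B, C4 is an aldehyde carbon: it carries O8, one hydrogen and, next door, a stereocentre with a bromine atom and a methyl group. That stereocentre is drawn the same on both sides, and C4 is a new stereocentre in the product. The ring that closes has five atoms: C4, O5, N9, C6 and O8.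

Two ends of partner A have to meet two ends of partner B. Has one contact come further than the other at the saddle point? Which partner hands charge to which? What does it cost to bend each partner into shape? How high is the climb, and where does the step end?

The optimised saddle point shows C6-O8 at 1.99 Å and O5-C4 at 2.19 Å at the transition state. In the product the same pairs end up with a C6-O8 distance of 1.35 Å at the product end of the path and an O5-C4 distance of 1.43 Å. And the bonding at the saddle point? The charges are IAO charges and the bond orders are of Wiberg's kind, in the IAO basis, at B3LYP-D3(BJ)/def2-SVP. The new bonds carry a C6-O8 bond order of 0.28 at the transition state and an O5-C4 bond order of 0.26. The old bonds carry a C6-N9 bond order of 2.09, an O8-C4 bond order of 1.60 and an O5-N9 bond order of 1.32. At the transition state, O5-C4 and C6-O8 are about equally far along, and the path has a single stage. The two forming bonds have made 27% of their change in bond order on average at the transition state, and this is an early transition state.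

Which way has charge gone? Partner A has given up 0.06 e of charge at the transition state, and partner B has taken up 0.06 e of charge at the transition state.

Energies come next. The level is ωB97M-V/def2-TZVP//B3LYP-D3(BJ)/def2-SVP in the gas phase and the energies are given in electronic energy, unless something else is named; a barrier is counted from the separated molecules. Which pair of frontier orbitals lies closer? The gap from the HOMO of partner B to the LUMO of partner A at B3LYP-D3(BJ)/def2-SVP, 6.9 eV, is larger than the gap from the HOMO of partner A to the LUMO of partner B at B3LYP-D3(BJ)/def2-SVP, 5.6 eV. How high is the climb? The calculation arrives at a barrier in electronic energy above the separated molecules at ωB97M-V/def2-TZVP//B3LYP-D3(BJ)/def2-SVP in the gas phase that comes to 8.8 kcal/mol. What does the bending cost? The electronic distortion energy of partner B at B3LYP-D3(BJ)/def2-SVP in the gas phase, 6.3 kcal/mol, is smaller than that of partner A, 19.5 kcal/mol. The 19.5 kcal/mol of electronic energy to distort partner A, the 6.3 kcal/mol of electronic energy to distort partner B and the electronic interaction energy of -19.0 kcal/mol between them add up to the barrier of 6.8 kcal/mol in electronic energy above the separated molecules at B3LYP-D3(BJ)/def2-SVP in the gas phase. Where does the step end? The calculation closes it with a reaction energy of -49.0 kcal/mol in electronic energy between the separate, relaxed molecules of the two sides at ωB97M-V/def2-TZVP//B3LYP-D3(BJ)/def2-SVP in the gas phase.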